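`CC(C)[n:9]1[n:5][n:6][c:1](-c2ccccc2)[n:2]1`

Two bonds have to be broken, C1-N6 and N9-N5, and two others change their order, C1-N2 and N5-N6, in this reaction: `CC(C)[n:9]1[n:5][n:6][c:1](-c2ccccc2)[n:2]1>>CC(C)[N-:9][N+:2]#[C:1]c1ccccc1.[N:5]#[N:6]`. The step drawn here, read from left to right, is a loss of dinitrogen from a 2,5-disubstituted tetrazole to a nitrile imine.

Start with the reactant, `CC(C)[n:9]1[n:5][n:6][c:1](-c2ccccc2)[n:2]1`. It is a five-membered ring of four nitrogens and one carbon. Walking round the ring, N9 is joined to N5, N5 to N6, N6 to C1, C1 to N2, and N2 back to N9. Two groups hang on this ring. N9 carries an isopropyl group, attached through its central carbon, and C1 carries a phenyl group. N5, N6 and N2 carry nothing beyond their ring neighbours. C1 is the one carbon in the ring, and N9 is the one ring nitrogen with a carbon group on it.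

Now look at the two bonds to be cut. Each has one end that bears a group: C1 in C1-N6 and N9 in N9-N5. The other ends, N6 and N5, are neighbours in the ring, and that pair leaves as `[N:5]#[N:6]`, a neutral molecule drawn with a triple bond between N5 and N6. It takes no substituent with it.

What stays behind is the open chain `CC(C)[N-:9][N+:2]#[C:1]c1ccccc1`. Its three central atoms run N9, N2, C1 in a row, with N2 in the middle, just as N2 stood between C1 and N9 in the ring. The isopropyl group stays on N9, which is drawn with a negative charge. N2 is drawn with a positive charge. C1 keeps its phenyl group, and C1-N2 is drawn as a triple bond. Both groups therefore end up on the same three-atom chain, one at each end of it. The reactant is drawn with no formal charges, and the chain carries one plus and one minus on neighbouring nitrogens. The phenyl ring is drawn the same on both sides of the arrow. The ring that opens is the one with the four nitrogens, and one molecule gives two.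

Energies are electronic, at B3LYP-D3(BJ)/def2-SVP in the gas phase, counted from the minimum at the reactant end of the path; how far a bond has come means the share made of its change in Wiberg bond order between the path's two ends. The barrier comes to 44.6 kcal/mol, the reaction energy to +25.9 kcal/mol. The saddle point in numbers: C1-N6 1.83 Å (bond order 0.50) and N9-N5 2.15 Å (bond order 0.34). At the saddle point the two breaking bonds have come 69% of their way on the mean; its class, 74 steps computed alike, has a median of 68%, with eight of ten from 67% to 71%: this step lies inside that span. Cut in two at their median reaction energy, +20.4 kcal/mol, these steps stand so: the less uphill half has its saddle points at a median of 68%, the other half at 69%: within a point of each other: in this class the two halves do not part; this step is of the more uphill half. Over 87 classes computed alike the classes' saddle points lie at a median of 27% in the most downhill third of the classes, by their median reaction energies (-107.9 kcal/mol to -31.5 kcal/mol), of 39% in the middle third and of 51% in the third at the uphill end (-9.5 kcal/mol to +39.7 kcal/mol); this step's class, at +20.4 kcal/mol, stands in the last third; for related steps textbooks know this direction, the more downhill the earlier the saddle point, as the Hammond postulate. Within 3 points of the median of this step's class: there lie eight of ten or more of its steps, and so much a next step of the class has to allow for.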